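`N=[C:3]=[CH:6][CH2:1]O`

The bonds change within a ring of four atoms, made up of C1, C6, C3 and the hydrogen H1. In the reactant `N=[C:3]=[CH:6][CH2:1]O`, H1 sits on C1, a carbon that also bears the hydroxyl group. C1 is joined by a single bond to C6, and C6 is joined by a double bond to C3. C3 is in turn doubly bonded to the terminal nitrogen, so C3 has no hydrogen of its own. In the product `[H]/N=[CH:3]/[CH:6]=[CH:1]/O`, the former H1 stands on C3.

Setting the two drawings side by side gives the list of changes. C3-H1 forms. C1-H1 breaks. C1-C6 rises to a double bond. C6-C3 drops to a single bond. The carbon-nitrogen double bond and the carbon-oxygen single bond are drawn alike on both sides. The hydrogen thus changes places between two carbons that have C6 between them, and the skeleton of heavy atoms keeps its connections.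

What does the four-membered ring look like at the saddle point? How long are the two bonds to H1 there? The calculation gives 1.41 Å for C3-H1 and 1.53 Å for C1-H1 at the transition state.

How far has each bond come? For what follows, by bond order is meant the Wiberg bond order in the IAO basis, by charge the IAO charge, at B3LYP-D3(BJ)/def2-SVP on the data set's geometries. On the two bonds to hydrogen: C3-H1 has made 50% of its change in bond order at the transition state, and C1-H1 has made 57% of its change in bond order. The carbon skeleton of the ring shows a bond order of 1.22 for C1-C6 and a bond order of 1.50 for C6-C3. Does H1 carry charge while it is held between the two carbons? The calculation gives a charge of 0.04 e on H1. As to which side the saddle point looks like, the transition state is central.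

Only now comes the question of energy: how high is the barrier, and how do the two sides compare? For the energies, the level is B3LYP-D3/TZVP in the gas phase and the energies are given in electronic energy, unless something else is named; a barrier is counted from the reactant as the data set optimised it on its own. The energies are the RGD1 data set's own, at B3LYP-D3/TZVP; the set assigned the saddle point to this reaction with a trained classifier and reports no path followed from it at a DFT level; bond orders and charges are ours, at B3LYP-D3(BJ)/def2-SVP on the data set's geometries. For the forward direction the calculation gives a barrier of 54.0 kcal/mol in electronic energy at B3LYP-D3/TZVP in the gas phase (above the reactant as the data set optimised it on its own). The comparison of reactant and product comes out as a reaction energy of -13.6 kcal/mol in electronic energy at B3LYP-D3/TZVP in the gas phase (between the molecules of the two sides, each as the data set optimised it on its own). For the way back the calculation gives a reverse barrier of 67.6 kcal/mol in electronic energy at B3LYP-D3/TZVP in the gas phase (above the product as the data set optimised it on its own).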